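`Fc1c(F)c(F)c([N:9]=[N+:8]=[N-:6])c(F)c1F.C[C:4](C)=[CH2:5]`

Look at the azide end of these molecules. Every member here joins an azide to the same alkene, `[CH2:5]=[C:4](C)C`, and the group that changes sits directly on N9, the azide nitrogen that ends up bonded to C4. C4 carries two methyl groups. C5, the other alkene carbon, is a plain methylene end, and it bonds to N6, the terminal nitrogen of the azide chain. N8 stands between N9 and N6 and picks up no new partner. The reaction of the pentafluorophenyl member shows the labels: `Fc1c(F)c(F)c([N:9]=[N+:8]=[N-:6])c(F)c1F.C[C:4](C)=[CH2:5]>>C[C:4]1(C)[N:9](c2c(F)c(F)c(F)c(F)c2F)[N:8]=[N:6][CH2:5]1`.

Two new bonds form in every member, N9-C4 and N6-C5. C4-C5 drops to a single bond, and N9-N8 drops to a single bond. The reacting atoms form a ring of five atoms at the transition state. The product as drawn is a ring of five atoms, N9, N8, N6, C5 and C4, with a double bond between N8 and N6. N9 keeps its group there and is bonded to C4 with its two methyl groups.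

The eleven groups fall into three sets as drawn. Three are plain saturated carbon groups: methyl (`C[N:9]=[N+:8]=[N-:6]`), ethyl (`CC[N:9]=[N+:8]=[N-:6]`) and isopropyl (`CC(C)[N:9]=[N+:8]=[N-:6]`). Two carry a carbon-carbon double bond: in the vinyl member (`C=C[N:9]=[N+:8]=[N-:6]`) it stands directly on N9, and in the allyl member (`C=CC[N:9]=[N+:8]=[N-:6]`) one methylene group lies between it and N9. Six put a benzene ring bearing halogen on N9. Four of those have one halogen at the third or fourth ring position: 3-fluorophenyl, 3-chlorophenyl, 4-fluorophenyl and 4-chlorophenyl. The 2-chlorophenyl member (`[N-:6]=[N+:8]=[N:9]c1ccccc1Cl`) has its chlorine on a ring carbon right beside the one bonded to N9. The pentafluorophenyl member (`[N-]=[N+]=Nc1c(F)c(F)c(F)c(F)c1F`) has fluorine on all five free ring positions, both of those neighbouring carbons included.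

How high is the barrier in each set? And which other quantity goes along with it from member to member?

What follows is electronic energy at ωB97M-V/def2-TZVP on geometries from B3LYP-D3(BJ)/def2-SVP in the gas phase wherever nothing else is named, with each barrier counted from the separated molecules. For the rings with halogen beside the carbon on N9, the lowest barriers in electronic energy above the separated molecules at ωB97M-V/def2-TZVP//B3LYP-D3(BJ)/def2-SVP in the gas phase in the series are about the same: 17.4 kcal/mol for the 2-chlorophenyl member and 17.5 kcal/mol for the pentafluorophenyl member. Among the rings with one halogen elsewhere, the barrier in electronic energy above the separated molecules at ωB97M-V/def2-TZVP//B3LYP-D3(BJ)/def2-SVP in the gas phase for the 4-fluorophenyl member, 19.9 kcal/mol, and that for the 3-chlorophenyl member, 19.7 kcal/mol, are about the same. Another ring goes beside a saturated group: the barrier in electronic energy above the separated molecules at ωB97M-V/def2-TZVP//B3LYP-D3(BJ)/def2-SVP in the gas phase for the 4-chlorophenyl member, 19.8 kcal/mol, is lower than that for the isopropyl member, 21.2 kcal/mol. The remaining ring goes beside the allyl member: the barrier in electronic energy above the separated molecules at ωB97M-V/def2-TZVP//B3LYP-D3(BJ)/def2-SVP in the gas phase for the 3-fluorophenyl member, 19.8 kcal/mol, is lower than that for the allyl member, 21.1 kcal/mol. Vinyl and ethyl make a pair as well: the barrier in electronic energy above the separated molecules at ωB97M-V/def2-TZVP//B3LYP-D3(BJ)/def2-SVP in the gas phase for the vinyl member, 20.9 kcal/mol, and that for the ethyl member, 21.1 kcal/mol, are about the same. That leaves a barrier for the methyl member of 21.1 kcal/mol in electronic energy above the separated molecules at ωB97M-V/def2-TZVP//B3LYP-D3(BJ)/def2-SVP in the gas phase. Over all eleven the calculation finds a range of 3.8 kcal/mol between the lowest and the highest value of the barrier in electronic energy above the separated molecules at ωB97M-V/def2-TZVP//B3LYP-D3(BJ)/def2-SVP in the gas phase in the series.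

Now the transition states themselves. Of the two new bonds, take N6-C5 and read its distance set by set. The optimised structures with halogen beside the carbon on N9 have N6-C5 at 2.02 Å at the transition state of the pentafluorophenyl member and N6-C5 at 2.08 Å at the transition state of the 2-chlorophenyl member. With the halogen at the third ring position there is N6-C5 at 2.06 Å at the transition state of the 3-fluorophenyl member and N6-C5 at 2.06 Å at the transition state of the 3-chlorophenyl member. At the fourth ring position there is N6-C5 at 2.07 Å at the transition state of the 4-fluorophenyl member and N6-C5 at 2.07 Å at the transition state of the 4-chlorophenyl member. The two groups with a double bond have N6-C5 at 2.10 Å at the transition state of the vinyl member and N6-C5 at 2.11 Å at the transition state of the allyl member. The saturated groups have N6-C5 at 2.12 Å at the transition state of the methyl member, N6-C5 at 2.12 Å at the transition state of the ethyl member and N6-C5 at 2.12 Å at the transition state of the isopropyl member.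

Does that distance go along with the barrier?

Among the eleven members, in every pair that differs in both, the lower barrier in electronic energy above the separated molecules at ωB97M-V/def2-TZVP//B3LYP-D3(BJ)/def2-SVP in the gas phase goes with the shorter N6-C5 distance at the transition state; in seven further pairs the barrier differs though that distance does not.

Bond orders are Wiberg bond orders in the IAO basis, at B3LYP-D3(BJ)/def2-SVP. How far have the two new bonds come? Take the ring with five fluorines: N9-C4 has covered 28% of the way to its product bond order at the transition state of the pentafluorophenyl member, and N6-C5 has covered 43% of the way to its product bond order. At the transition state of the pentafluorophenyl member, N9-C4 is less advanced than N6-C5. Turning to a saturated group, N9-C4 has covered 30% of the way to its product bond order at the transition state of the methyl member, and N6-C5 has covered 38% of the way to its product bond order. As for the place on the reaction path, the transition state is early in all eleven members. How evenly do the bonds change in the three sets? The calculation has a synchronicity of 0.88 at the transition state of the methyl member, a synchronicity of 0.85 at the transition state of the vinyl member and a synchronicity of 0.78 at the transition state of the pentafluorophenyl member.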